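What does the transition state of `CO/[CH:8]=[CH:6]/[CH:3]=[CH2:5].O=[N+]([O-])[C:4]#[C:2]C(F)(F)F>>CO[C@H:8]1[CH:6]=[CH:3][CH2:5][C:4]([N+](=O)[O-])=[C:2]1C(F)(F)F` look like, and how high is its barrier?

The forecaster could see the structures, the bonds that change, the level, the medium and the question; it could see no number of the calculation. The step drawn here, read from left to right, is a Diels-Alder reaction with an alkyne as the dienophile. Partner A is `[CH2:5]=[CH:3]/[CH:6]=[CH:8]/OC`, which bears C3, C5, C6 and C8, and partner B is `O=[N+]([O-])[C:4]#[C:2]C(F)(F)F`, which bears C2 and C4.

Partner A is a chain of four carbons in the order C5, C3, C6, C8, with the methoxy group on C8. Partner B has a triple bond between C4 and C2, with the nitro group on C4 and the trifluoromethyl group on C2. The new bonds are C5-C4 and C8-C2, and they close a ring of six members: C2, C4, C5, C3, C6 and C8. In the drawn product, C5-C3 and C6-C8 drop to single bonds, C3-C6 rises to a double bond, and C4-C2 drops to a double bond.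

The forecaster reasoned, mistakenly, that the methoxy group would make C8 the most nucleophilic carbon of partner A and that the nitro group would make C4 the most electrophilic carbon of partner B; in fact these groups make C5 the nucleophilic end and C2 the electrophilic end. From that mistaken premise, it reasoned that the orbital coefficients should favour a pairing of C8 with C4 for the shortest partial bond. The forecaster concluded that the pairing drawn here would be the electronically disfavoured one. It expected a noticeably uneven transition state with C8-C2 the longer partial bond, since that bond must join two substituted carbons. The strong match between the two partners should lower the barrier, and the disfavoured pairing should raise it somewhat. The forecaster expected an early transition state with both forming bonds long.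

The answer begins with the geometry. The calculation locates a saddle point with a single imaginary frequency of 251i cm-1, and the path has a single stage. At this saddle point the reacting atoms form a ring of six atoms.

On the nitro side, the optimised structure has C5-C4 at 2.25 Å at the transition state. The forecast of 2.20 Å for C5-C4 proved 0.05 Å too short, which counts as a hit.

On the methoxy side, the same structure has C8-C2 at 2.63 Å. The forecast of 2.62 Å for C8-C2 proved 0.01 Å too short, which counts as a hit.

For scale, the minimum on the right of the equation has C5-C4 at 1.50 Å at the product end of the path and C8-C2 at 1.52 Å. In the motion across the saddle point, C5-C4 makes up 84% of the stretching of the two forming bonds in the imaginary mode, and C8-C2 makes up 16% of the stretching of the two forming bonds in the imaginary mode.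

Lengths are one measure of how far the reaction has gone, and bond orders are another. By bond order is meant the Wiberg bond order in the IAO basis, by charge the IAO charge, at B3LYP-D3(BJ)/def2-SVP. The two new bonds appear as C5-C4 with a bond order of 0.26 at the transition state and C8-C2 with a bond order of 0.14. Within the chain of partner A, the saddle point has C3-C6 with a bond order of 1.29, C5-C3 with a bond order of 1.58 and C6-C8 with a bond order of 1.51. Partner B keeps C4-C2 with a bond order of 2.46. C5-C4 has covered 25% of the way to its product bond order, and C8-C2 has covered 13% of the way to its product bond order. On average the two forming bonds stand at 19% of their change in bond order. The blind forecast that the transition state would be early holds: the transition state is early.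

Next comes the electronic side of the encounter. Between the two molecules, partner A has given up 0.26 e of charge at the transition state, and partner B has taken up 0.26 e of charge at the transition state. On the frontier orbitals, the gap from the HOMO of partner A to the LUMO of partner B at B3LYP-D3(BJ)/def2-SVP, 2.0 eV, is smaller than the gap from the HOMO of partner B to the LUMO of partner A at B3LYP-D3(BJ)/def2-SVP, 8.4 eV.

The remaining questions concern energy. The level is ωB97M-V/def2-TZVP//B3LYP-D3(BJ)/def2-SVP in the gas phase, the energies are given in electronic energy and a barrier is counted from the separated molecules, unless something else is named. Bending the two molecules into their saddle-point shapes has a price: the electronic distortion energy of partner A at B3LYP-D3(BJ)/def2-SVP in the gas phase, 9.6 kcal/mol, is smaller than that of partner B, 11.9 kcal/mol. Set against this price, the calculation has an electronic interaction energy of -21.1 kcal/mol between the two distorted partners at the transition state at B3LYP-D3(BJ)/def2-SVP in the gas phase. For the whole step, the computed result is a reaction energy of -80.6 kcal/mol at ωB97M-V/def2-TZVP//B3LYP-D3(BJ)/def2-SVP in the gas phase, in electronic energy, between the separate, relaxed molecules of the two sides.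

The last item is the height of the saddle point itself. On the geometries optimised at B3LYP-D3(BJ)/def2-SVP, the saddle point's and those of the minima on both sides, the barrier in electronic energy above the separated molecules in the gas phase comes to 3.4 kcal/mol at M06-2X/6-31G(d), 6.4 kcal/mol at M06-2X/def2-TZVP, 3.2 kcal/mol at PBE0-D3(BJ)/def2-TZVP and 6.7 kcal/mol at ωB97M-V/def2-TZVP. The blind forecast of 12.0 kcal/mol for the barrier in electronic energy above the separated molecules at ωB97M-V/def2-TZVP//B3LYP-D3(BJ)/def2-SVP in the gas phase proved 5.3 kcal/mol too high.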